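`C=C/[CH:6]=[CH:3]\[CH:5]=[CH:7]/[CH2:1]c1ccoc1>>C=C[CH2:6]/[CH:3]=[CH:5]\[CH:7]=[CH:1]\c1ccoc1`

`C=C/[CH:6]=[CH:3]\[CH:5]=[CH:7]/[CH2:1]C(C)(C)C>>C=C[CH2:6]/[CH:3]=[CH:5]\[CH:7]=[CH:1]\C(C)(C)C`

Each of the two reactions drawn here, read from left to right, is a [1,5]-sigmatropic hydrogen shift.

The two structures differ in one group: the 3-furyl member carries a 3-furyl group, a furan ring, and the tert-butyl member carries a tert-butyl group in the same place. That group sits on C1, one of the reacting atoms and the carbon that gives up H1. Each reactant is an open chain of seven carbons with three double bonds in a row: a vinyl group at the free end, then C3-C6, then C7-C5. C1 is the methylene carbon at the other end of the chain, joined to C7.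

The same bonds change in both reactions. H1 moves along the chain from C1 to C6: the H1-C1 bond breaks and the H1-C6 bond forms. In the same step C1-C7 rises to a double bond, C7-C5 drops to a single bond, C5-C3 rises to a double bond and C3-C6 drops to a single bond. Each product keeps the seven-carbon chain, now with C6 as a methylene carbon bearing the vinyl group. Two double bonds in a row run from C3 to C1, and the changed group stands on C1, now a carbon of a double bond.

Both members' barriers are counted from the reactant at its lowest located minimum; the kind of energy and the medium stay the same throughout: electronic energy, in the gas phase; gaps of 1.0 kcal/mol or less are left uncalled; both levels use one set of geometries, optimised at B3LYP-D3(BJ)/def2-SVP.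

The barriers at B3LYP/def2-SVP are 39.3 kcal/mol for the 3-furyl member and 42.9 kcal/mol for the tert-butyl member; the gap is 3.6 kcal/mol, and the lower barrier is the 3-furyl member's.

The 3-furyl member's barrier stands at 36.4 kcal/mol and the tert-butyl member's at 40.2 kcal/mol at B3LYP-D3(BJ)/def2-SVP; the 3-furyl member's is the lower by 3.8 kcal/mol.

From B3LYP/def2-SVP to B3LYP-D3(BJ)/def2-SVP the 3-furyl member's barrier moves by -2.9 kcal/mol and the tert-butyl member's by -2.7 kcal/mol; the gap between the two, counted as the tert-butyl member's barrier less the 3-furyl member's, changes from +3.6 kcal/mol to +3.8 kcal/mol, by 0.2 kcal/mol.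

Across 243 counted pairs of 139 reactions in this class, 2.5 kcal/mol is the median size of a barrier's move and 0.3 kcal/mol that of a gap's; eight of ten gaps move by 0.8 kcal/mol or less; of the 113 pairs with a called gap at B3LYP/def2-SVP the order is the same at B3LYP-D3(BJ)/def2-SVP for 99, the other way round for 1 and too close to call for 13; this pair is one of those counted.

As for a further pair of this class, the gap at B3LYP-D3(BJ)/def2-SVP is usually found within 0.8 kcal/mol of the gap at B3LYP/def2-SVP; a barrier by itself moves by 2.5 kcal/mol in the median, at least twice as far as a gap (0.3 kcal/mol); the 0.8 kcal/mol comes from the spread of the gaps' moves and says nothing of the error of either level.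

Here the gap moves by 0.2 kcal/mol, which is within the allowance of 0.8 kcal/mol; the pair's order holds: the 3-furyl member has the lower barrier at B3LYP/def2-SVP and at B3LYP-D3(BJ)/def2-SVP.

How often such an estimate holds was counted on some computed cases of the class; for further cases it may hold less often.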